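`C=CC[N+:9](=[CH2:7])[O-:3].CO[C:4](C)=[CH2:1]`

Student: When someone quotes a barrier for this cycloaddition, how high is it, and what does the answer look like at each level of theory?

Tutor: Begin with the ring of atoms in which the bonds change. At the saddle point the reacting atoms C7, N9, O3, C1 and C4 form a ring of five, and its shape is exo. Endo and exo go by the alkene's methyl group here, and not by its ether group. The two molecules that meet are `C=CC[N+:9](=[CH2:7])[O-:3]` and `CO[C:4](C)=[CH2:1]`. In the one, N9 carries the formal positive charge, O3 the negative one, and C7 is a methylene end joined to N9 by a double bond. In the other, C4 bears a methyl group and a methoxy group, and C1 is its methylene end. Two bonds form: C7-C4 is a new bond between carbons, and O3-C1 closes between oxygen and carbon. Meanwhile C7-N9 drops to a single bond, and C4-C1 drops to a single bond as well. The product is `C=CC[N:9]1[CH2:7][C@:4](C)(OC)[CH2:1][O:3]1`, where the methyl and methoxy groups sit on C4, next to C7.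

Now to your question, which needs a convention: energies are given in electronic energy at B3LYP-D3(BJ)/def2-SVP in the gas phase, unless something else is named, and a barrier is counted from the separated molecules. The saddle point and the minima on both sides were optimised at that level, and every other level is a single point on those structures. For the geometry's own level the calculation finds a barrier of 15.4 kcal/mol in electronic energy above the separated molecules at B3LYP-D3(BJ)/def2-SVP in the gas phase. The step ends with a -23.9 kcal/mol reaction energy in electronic energy between the separate, relaxed molecules of the two sides at B3LYP-D3(BJ)/def2-SVP in the gas phase.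

What do the other levels make of the same structures? Take the closest name next: going from B3LYP-D3(BJ)/def2-SVP to B3LYP/def2-SVP//B3LYP-D3(BJ)/def2-SVP, in electronic energy in the gas phase, raises the barrier, counted from the separated molecules, by 8.6 kcal/mol. That leaves a barrier of 24.0 kcal/mol in electronic energy above the separated molecules at B3LYP/def2-SVP//B3LYP-D3(BJ)/def2-SVP in the gas phase. Another name in the set brings a barrier of 19.5 kcal/mol in electronic energy above the separated molecules at PBE0-D3(BJ)/def2-TZVP//B3LYP-D3(BJ)/def2-SVP in the gas phase. The remaining pair shares a name and differs in basis set. Its one member yields a barrier of 17.9 kcal/mol in electronic energy above the separated molecules at ωB97X-D/def2-SVP//B3LYP-D3(BJ)/def2-SVP in the gas phase. For its other member, going from B3LYP-D3(BJ)/def2-SVP to ωB97X-D/def2-TZVP//B3LYP-D3(BJ)/def2-SVP, in electronic energy in the gas phase, raises the barrier, counted from the separated molecules, by 7.8 kcal/mol.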